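One sulfine, `CCC(=O)/[C:9](C)=[S+:7]/[O-:1]`, and one alkyne, `C[C:2]#[C:4]Br`, can join in two ways, and the difference lies in which alkyne carbon goes where. The sulfine carbon C9 carries a methyl group and a carbonyl group with an ethyl end. It is doubly bonded to S7, which is bonded to O1, and the drawing puts a formal positive charge on S7 and a formal negative charge on O1. The alkyne has a methyl group on C2 and a bromine atom on C4, with the triple bond C2-C4 between them. In either case two bonds form, one to C9 and one to O1, and nothing breaks in the drawing: S7 stays bonded to both. C9-S7 drops to a single bond in each product, and C2-C4 drops to a double bond. Each product has a five-membered ring, closed through sulfur and oxygen.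

In one path C4, the bromo-bearing carbon, bonds to O1, and C2 bonds to C9: `CCC(=O)/[C:9](C)=[S+:7]/[O-:1].C[C:2]#[C:4]Br>>CCC(=O)[C@:9]1(C)[S:7][O:1][C:4](Br)=[C:2]1C`. The bromo-bearing carbon at oxygen path: this sulfine has two forms, and this step starts from the one with the larger group on carbon across from the oxygen; its barrier and reaction energy count from that form alone. In the other path the partners are exchanged, with C4 bonding to C9 and C2 to O1: `CCC(=O)/[C:9](C)=[S+:7]/[O-:1].C[C:2]#[C:4]Br>>CCC(=O)[C@@:9]1(C)[S:7][O:1][C:2](C)=[C:4]1Br`. The bromo-bearing carbon at carbon path: this sulfine has two forms, and this step starts from the one with the larger group on carbon across from the oxygen; its barrier and reaction energy count from that form alone. Here the bromine stands on the ring carbon next to C9, and the methyl group on C2 stands next to O1.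

Three questions are open. What distances separate the atoms of the new bonds at each transition state? How high does each barrier stand? And what charges do the reacting atoms carry, path by path?

Start with the path that places C4 on O1. Its optimised structure shows C9-C2 at 2.30 Å and O1-C4 at 2.13 Å at the transition state of the bromo-bearing carbon at oxygen path. The path that places C4 on C9 comes to C9-C4 at 2.25 Å and O1-C2 at 2.19 Å at the transition state of the bromo-bearing carbon at carbon path. In each, the reacting atoms form a ring of five atoms, and the carbonyl group on C9 is s-trans to the reacting double bond C9-S7. By bond order is meant the Wiberg bond order in the IAO basis, by charge the IAO charge, at B3LYP-D3(BJ)/def2-SVP. Where on the path do these structures stand? The transition state is early in both paths.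

The barriers come next. Unless the sentence names something else, read every energy as electronic energy at ωB97M-V/def2-TZVP on geometries from B3LYP-D3(BJ)/def2-SVP in the gas phase and every barrier as measured from the separated molecules. In the calculation, going from the bromo-bearing carbon at carbon path to the bromo-bearing carbon at oxygen path raises the barrier in electronic energy above the separated molecules at ωB97M-V/def2-TZVP//B3LYP-D3(BJ)/def2-SVP in the gas phase by 3.0 kcal/mol, from 23.2 kcal/mol to 26.2 kcal/mol. The bromo-bearing carbon at carbon path is favoured over the bromo-bearing carbon at oxygen path, of the paths computed.

What sets the two saddle points apart? Charge is one place to look, and the sulfine carbon offers a direct comparison: the charge on C9 at the transition state of the bromo-bearing carbon at carbon path, -0.15 e, and that at the transition state of the bromo-bearing carbon at oxygen path, -0.17 e, are about the same. The alkyne carbons exchange partners between the paths, and their charges are read path by path here. The structure with C4 on C9 has C4 with a charge of -0.24 e at the transition state of the bromo-bearing carbon at carbon path and C2 with a charge of 0.06 e, beside O1 with a charge of -0.69 e. The structure with C4 on O1 has C4 with a charge of -0.12 e at the transition state of the bromo-bearing carbon at oxygen path and C2 with a charge of -0.07 e, beside O1 with a charge of -0.67 e.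

Past the saddle points lie the two ring products. The reaction energy in electronic energy between the separate, relaxed molecules of the two sides at ωB97M-V/def2-TZVP//B3LYP-D3(BJ)/def2-SVP in the gas phase on the bromo-bearing carbon at oxygen path, -52.6 kcal/mol, is higher than that on the bromo-bearing carbon at carbon path, -56.4 kcal/mol. How does the gap in barriers read with the method that produced the geometries? The barrier in electronic energy above the separated molecules at B3LYP-D3(BJ)/def2-SVP in the gas phase on the bromo-bearing carbon at oxygen path, 16.2 kcal/mol, is higher than that on the bromo-bearing carbon at carbon path, 13.4 kcal/mol.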